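Which bonds are new and which are gone in this step, and between which labelled atoms? On or next to the reacting atoms, as drawn in `C/[CH:5]=[CH:4]/CCC/[CH:3]=[CH:2]/[C:7](C(F)(F)F)=[CH2:9]>>C[C@H:5]1[CH2:9][C:7](C(F)(F)F)=[CH:2][C@@H:3]2CCC[C@@H:4]21`, a trifluoromethyl group sits on C7, a methyl group sits on C5, and a chain of three methylene groups links C3 to C4. The step drawn here, read from left to right, is an intramolecular Diels-Alder reaction. The left side is one open-chain molecule with three carbon-carbon double bonds. Two of them, C9-C7 and C2-C3, are joined by the single bond between C7 and C2, with C9 as a methylene end; the third, C5-C4, stands at the other end of the chain, next to the methyl group. Both C2-C3 and C5-C4 are drawn trans. The right side is one bicyclic molecule: a six-membered ring of C5, C9, C7, C2, C3 and C4 shares the bond between C3 and C4 with a five-membered ring that holds the three methylene groups. Two bonds are new on the product side: C9-C5 forms at the methylene end, and C3-C4 forms across the chain. No pair of atoms bonded on the left is parted on the right. C9-C7, C2-C3 and C5-C4 each drops to a single bond, and C7-C2 rises to a double bond, the one double bond of the product. C3, C4 and C5 each carry one hydrogen and are drawn as stereocentres. Only the level of the energy changes: the geometries are those of B3LYP-D3(BJ)/def2-SVP; the energies are electronic, in the gas phase; a reaction energy is the difference between the reactant and the product, each at its lowest located minimum. This step's reaction energy is -34.5 kcal/mol at B3LYP/def2-SVP and -37.5 kcal/mol at B3LYP-D3(BJ)/def2-SVP: the reaction energy shifts by -3.0 kcal/mol. In this class, with 360 steps counted, shifts run from -7.7 kcal/mol to -2.5 kcal/mol in eight cases of ten, with a median of -5.7 kcal/mol; among those counted, this step lies inside that span. On a further step of the class, its reaction energy at B3LYP/def2-SVP less 5.7 kcal/mol stands for the one at B3LYP-D3(BJ)/def2-SVP, allowing 3.2 kcal/mol, as far as that span reaches from the median; the margin tells how well the one level can stand in for the other in this class, not how accurate either is. This step by the rule: -34.5 kcal/mol less 5.7 kcal/mol comes to -40.2 kcal/mol, against -37.5 kcal/mol at B3LYP-D3(BJ)/def2-SVP; 2.7 kcal/mol apart, inside the margin.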